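In `C[C:4]#[N+:7][CH2-:2].C[C:9]#[C:1]c1cccc(C#N)c1>>C[C:4]1=[N:7][CH2:2][C:9](C)=[C:1]1c1cccc(C#N)c1`, two bonds have to be made: C4-C1 and C2-C9. The drawing shows no bond that breaks. C1-C9 and C4-N7 are each a triple bond on the left and a double bond on the right. The reacting pair brings together the ends of a three-atom chain, C4, N7 and C2, and the two atoms of the triple bond, C1 and C9. C1 carries the aryl ring with its cyano group, C9 and C4 each carry a methyl group, and C2 is the methylene end. N7 links C4 and C2 on both sides of the arrow, so the two new bonds close a ring. The product as drawn contains a five-membered ring. As drawn, from left to right, this step is a 1,3-dipolar cycloaddition of a nitrile ylide to an alkyne.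

How high is the saddle point of this step? From where is that height counted? And how far does the number move when the energy method changes? Energies are given in electronic energy at ωB97M-V/def2-TZVP//B3LYP-D3(BJ)/def2-SVP in the gas phase, unless something else is named, and a barrier is counted from the separated molecules. The step has a barrier in electronic energy above the separated molecules at ωB97M-V/def2-TZVP//B3LYP-D3(BJ)/def2-SVP in the gas phase that comes to 8.4 kcal/mol. Two partners offer a second zero, however: at the reactant end of the path they form a complex, a minimum of its own. The same saddle point then presents a barrier in electronic energy above the complex of the two partners at ωB97M-V/def2-TZVP//B3LYP-D3(BJ)/def2-SVP in the gas phase that comes to 12.7 kcal/mol. Counted from the complex of the two partners the barrier in electronic energy at B3LYP-D3(BJ)/def2-SVP in the gas phase is 5.8 kcal/mol higher than counted from the separated molecules. The depth of the complex is no sharp number here: in a double-zeta basis close partners borrow each other's basis functions, and that lowers both the complex and the transition state by a few kcal/mol against the separated molecules.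

Next comes the level of theory. What does a change of method do to the height of the saddle point? Keeping the structures of the saddle point and of the minima on both sides as B3LYP-D3(BJ)/def2-SVP gave them, the barrier in electronic energy above the separated molecules in the gas phase is 5.3 kcal/mol at B3LYP-D3(BJ)/def2-SVP, 12.2 kcal/mol at B3LYP/6-31G(d), 8.7 kcal/mol at M06-2X/def2-TZVP, 9.5 kcal/mol at ωB97X-D/def2-TZVP and 8.4 kcal/mol at ωB97M-V/def2-TZVP. Set against B3LYP-D3(BJ)/def2-SVP, B3LYP/6-31G(d)//B3LYP-D3(BJ)/def2-SVP raises the barrier, counted from the separated molecules, by 6.9 kcal/mol, both in electronic energy in the gas phase. In the same way, set against B3LYP-D3(BJ)/def2-SVP, M06-2X/def2-TZVP//B3LYP-D3(BJ)/def2-SVP raises the barrier, counted from the separated molecules, by 3.4 kcal/mol, both in electronic energy in the gas phase. Likewise, set against B3LYP-D3(BJ)/def2-SVP, ωB97X-D/def2-TZVP//B3LYP-D3(BJ)/def2-SVP raises the barrier, counted from the separated molecules, by 4.2 kcal/mol, both in electronic energy in the gas phase.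

What remains is where the step leads: to the ring of `CC1=NCC(C)=C1c1cccc(C#N)c1`. The step ends with a reaction energy of -84.2 kcal/mol in electronic energy between the minima at the two ends of the path at B3LYP-D3(BJ)/def2-SVP in the gas phase. The path closes with a reaction energy of -90.5 kcal/mol in electronic energy between the minima at the two ends of the path at ωB97M-V/def2-TZVP//B3LYP-D3(BJ)/def2-SVP in the gas phase.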